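`CO[C:5](=[O:9])[N-:7][N+:4]#[C:3]c1ccc(C(F)(F)F)cc1`

C3-O9 is the one bond that has to be made in `CO[C:5](=[O:9])[N-:7][N+:4]#[C:3]c1ccc(C(F)(F)F)cc1>>CO[c:5]1[o:9][c:3](-c2ccc(C(F)(F)F)cc2)[n:4][n:7]1`, and the atoms of the other changing bonds stay linked to each other.

As drawn, from left to right, this step is a ring closure of an N-acyl nitrile imine to a 1,3,4-oxadiazole. The ring closes through the carbonyl oxygen of the alkoxycarbonyl group on nitrogen, not through that group's alkoxy oxygen.

What does the reactant carry at these atoms? It is an open chain. C3 bears a phenyl ring with a trifluoromethyl group para to its link to C3, and C3 is drawn with a triple bond to N4. N4 bears the formal positive charge and is joined to N7, which bears the formal negative charge. N7 is joined to C5, the carbon of the methoxycarbonyl group: C5 has a double bond to O9 and a single bond to the methoxy oxygen. Three atoms stand between the chain ends O9 and C3: C5, N7 and N4.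

Which bond orders change as drawn? C5-O9 drops to a single bond, and N7-C5 rises to a double bond. C3-N4, a triple bond in the reactant, is drawn as a double bond in the product.

What is new in the product? C3-O9 closes a five-membered ring, with O9 as its one oxygen and N4 and N7 as its two neighbouring nitrogens. C3 now bears O9 beside its phenyl ring, and the formal charges of the reactant are gone.

Both barriers are electronic energies in the gas phase, counted from the reactant at its lowest located minimum, on geometries from B3LYP-D3(BJ)/def2-SVP.

From B3LYP-D3(BJ)/def2-SVP to ωB97M-V/def2-TZVP this step's barrier goes from 9.2 kcal/mol to 6.4 kcal/mol: by -2.8 kcal/mol. Among the 102 steps of its class computed alike the median move is -1.7 kcal/mol; between -2.3 kcal/mol and -1.4 kcal/mol lie eight of ten: this step lies under the lower end of that span. The barrier at ωB97M-V/def2-TZVP of a next step computed alike is estimated by its barrier at B3LYP-D3(BJ)/def2-SVP with the class's median added, give or take 0.6 kcal/mol: eight of ten or more of the counted steps lay inside. This step's own barriers, 9.2 kcal/mol at B3LYP-D3(BJ)/def2-SVP and 6.4 kcal/mol at ωB97M-V/def2-TZVP, differ by 2.8 kcal/mol; the class's median added gives a sum of 7.5 kcal/mol, 1.1 kcal/mol away: outside the allowance. This step is not among the 102 steps counted.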